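Student: When this little ring falls into two fragments, where along the way does the top of the barrier sit, and how high is it?

Let us begin with what the drawing shows. The reactant `C[N:9]1[O:2][NH:1][CH2:6][CH2:8]1` is a saturated ring of five atoms. N9 carries a methyl group and is bonded to O2 on one side and to the methylene carbon C8 on the other. O2 is bonded onward to N1, which carries one hydrogen. N1 is bonded to the second methylene carbon, C6, and C6 closes the ring back to C8. The products are `C[N:9]=[CH2:8]` and `[O-:2][NH+:1]=[CH2:6]`. To get there, C8-C6 breaks and N9-O2 breaks. C8-N9 rises to a double bond, and so does C6-N1. In the second fragment N1 is drawn with a positive formal charge and O2 with a negative one.

Before any number, here is how a forecaster who saw only these structures went about it. The forecaster reasoned that the nitrogen-oxygen bond is weak and is weakened again by repulsion between the lone pairs on the neighbouring atoms, so that it should stretch first. It reasoned that the carbon-carbon bond is an ordinary strong single bond and would give way only afterwards, once the new pi bonds could pay for it. The forecaster pictured no intermediate between the two events, so the path was expected to run in one continuous stage. For the height, the forecaster argued that two sigma bonds would have to be given up before the pi bonds are complete, and that the weak bond and the stabilised dipole should take something off the cost. Finally, the forecaster assumed that the ring is the more stable side, and it concluded that the transition state should look like the products and come late.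

Now to the calculation itself, with two conventions stated once. On the energies, energies are given in electronic energy at B3LYP-D3(BJ)/def2-SVP in the gas phase, unless something else is named, and a barrier is counted from the minimum at the reactant end of the path. On the electronic descriptors, the charges are IAO charges and the bond orders are of Wiberg's kind, in the IAO basis.

Follow the path from the ring toward the fragments and keep your eye on the two bonds that have to go. At the summit, 48% into the stretch of the path in which the bonds change, the electronic energy at B3LYP-D3(BJ)/def2-SVP in the gas phase stands at 18.2 kcal/mol above the minimum at the reactant end of the path; C8-C6 is 1.94 Å long (bond order 0.53), N9-O2 is 2.18 Å long (0.34). That point carries a barrier in electronic energy above the minimum at the reactant end of the path at B3LYP-D3(BJ)/def2-SVP in the gas phase that comes to 18.2 kcal/mol. A single-point energy on the same geometries yields a barrier in electronic energy above the minimum at the reactant end of the path at ωB97M-V/def2-TZVP//B3LYP-D3(BJ)/def2-SVP in the gas phase that comes to 28.4 kcal/mol. As to the height, the blind forecast of 36.0 kcal/mol for the barrier in electronic energy above the minimum at the reactant end of the path at B3LYP-D3(BJ)/def2-SVP in the gas phase lies 17.8 kcal/mol over the calculated value.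

You asked where the summit sits. On that question, the blind forecast that the transition state would be late does not hold: judged by how far the bond changes have come, the transition state is central.

Next, look at the same two distances on the far side of the summit, where the fragments are separating. There, 77% into the stretch of the path in which the bonds change, the electronic energy at B3LYP-D3(BJ)/def2-SVP in the gas phase stands at 9.5 kcal/mol above the minimum at the reactant end of the path; C8-C6 is 2.38 Å long (bond order 0.14), N9-O2 is 2.39 Å long (0.10).

What about the overall form of the path? The blind forecast that the path would run in one stage holds: the path has a single stage.

The remaining matter is the sequence of the two cleavages. The forecast that N9-O2 would change before C8-C6 along the path has the numbers leaning in its favour: they put N9-O2 ahead, though not by enough on every measure for a firm call.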